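`CN(C)C(=O)[CH2:7][CH2:1][N+:4](C)(C)[O-:5]`

H7-O5 has to form, H7-C7 and C1-N4 have to break, and C7-C1 rises to a double bond. The reactant `CN(C)C(=O)[CH2:7][CH2:1][N+:4](C)(C)[O-:5]` is a single molecule in which a chain of atoms runs from the dimethylamide group through C7 and C1 to N4. N4 carries two methyl groups and O5; it bears a formal positive charge and O5 a formal negative one. C7 stands next to the carbonyl carbon of the amide and carries H7 and one further hydrogen, while C1 is a methylene carbon bonded to N4. The drawn products are two neutral molecules. One is `[CH2:1]=[CH:7]C(=O)N(C)C`, in which C7 and C1 are doubly bonded and C1 is a methylene end. The other is `C[N:4](C)[OH:5]`, in which O5 carries the former H7 and the nitrogen-oxygen bond remains in place. One bond forms and two break, so one molecule becomes two, and the formal charges on N4 and O5 disappear. H7 has to pass from a carbon to the oxygen, and the nitrogen has to part from the other carbon.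

Three things are open. How high is the barrier for this change? Where along the path does the transition state lie? And do the transfer of H7 and the loss of C1-N4 run together or one after the other? The answers come from following the changing bonds and the energy from the reactant end to the product end. The charges are IAO charges and the bond orders are of Wiberg's kind, in the IAO basis. What follows is electronic energy at B3LYP-D3(BJ)/def2-SVP in the gas phase wherever nothing else is named, with each barrier counted from the minimum at the reactant end of the path.

On the climb, the atoms to look at are H7, with its neighbours C7 and O5, and the pair C1 and N4. 25% into the stretch of the path in which the bonds change, the electronic energy at B3LYP-D3(BJ)/def2-SVP in the gas phase stands at 11.5 kcal/mol above the minimum at the reactant end of the path; H7-O5 is 1.21 Å long (bond order 0.45), H7-C7 is 1.43 Å long (0.42), C1-N4 is 1.69 Å long (0.72). For the place of the saddle point on this stretch, the transition state lies at 26% of the stretch of the path in which the bonds change. Judged by how far the bond changes have come, the transition state is central. The calculation gives an 11.6 kcal/mol barrier in electronic energy above the minimum at the reactant end of the path at B3LYP-D3(BJ)/def2-SVP in the gas phase for the climb to this saddle point, with a 16.5 kcal/mol barrier in electronic energy above the minimum at the reactant end of the path at ωB97M-V/def2-TZVP//B3LYP-D3(BJ)/def2-SVP in the gas phase beside it.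

How do the three bonds compare at the saddle point? H7-C7 and H7-O5 are about equally far along at the transition state. At the transition state, H7-C7 is further along than C1-N4.

Toward the product end, attention moves to the pair C1 and N4 and to the new bond at O5. 76% into the stretch of the path in which the bonds change, the electronic energy at B3LYP-D3(BJ)/def2-SVP in the gas phase stands at 5.9 kcal/mol above the minimum at the reactant end of the path; H7-O5 is 0.99 Å long (bond order 0.79), H7-C7 is 1.97 Å long (0.07), C1-N4 is 2.27 Å long (0.20).

With the whole path in view, the sequence of the bonds can be settled. Along the path H7-C7 and H7-O5 change together, and along the path C1-N4 lags behind H7-C7. In terms of position on the stretch, H7-O5 reaches half of its change at 24% of the stretch of the path in which the bonds change, and C1-N4 reaches half of its change at 44% of that stretch. As for the course of the reaction from end to end, the path runs in one stage.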